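B: How high is the pass between these two structures?

A: Here they are: `C[O:8][C:9][CH2:3]C(F)F>>C[O:8]/[CH:9]=[CH:3]/C(F)F`. The step drawn here, read from left to right, is a 1,2-shift of hydrogen in a singlet carbene.

B: Which bonds have to change, and what sits on the reacting carbons?

A: H3-C9 forms and H3-C3 breaks, and C3-C9 rises to a double bond. C9 carries the methoxy oxygen O8, and C3 carries a difluoromethyl group as well as H3 and a second hydrogen.

B: Where does H3 stand between the two carbons at the saddle point?

A: The optimised structure has H3-C9 at 1.31 Å and H3-C3 at 1.34 Å at the transition state. For scale, the path opens with an H3-C3 distance of 1.11 Å at the reactant end of the path and closes with an H3-C9 distance of 1.09 Å at the product end of the path.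

B: Distances are one measure. How far has each bond come in electronic terms?

A: By bond order is meant the Wiberg bond order in the IAO basis, by charge the IAO charge, at B3LYP-D3(BJ)/def2-SVP. In the calculation, H3-C9 stands at 48% of its change in bond order at the transition state, and H3-C3 stands at 52% of its change in bond order. The pair shows a synchronicity of 0.96 at the transition state.

B: What about the bonds around C9?

A: The saddle point has a C3-C9 bond order of 1.43 at the transition state and an O8-C9 bond order of 1.23.

B: Where does that place it between reactant and product, and is there any halt along the way?

A: The saddle point is central, and the path runs in one stage.

B: Which atoms take up electrons on the way there, and which give them up?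

A: C9 carries 0.00 e on C9 at the reactant end of the path and -0.08 e on C9 at the transition state. C3 carries -0.32 e on C3 at the reactant end of the path and -0.22 e on C3 at the transition state. For the migrating atom, the charges are 0.16 e on H3 at the reactant end of the path and 0.23 e on H3 at the transition state.

B: Back to the opening question, then. How high is the pass?

A: What follows is electronic energy at ωB97M-V/def2-TZVP on geometries from B3LYP-D3(BJ)/def2-SVP in the gas phase wherever nothing else is named, with each barrier counted from the reactant at its lowest located minimum. The calculation puts the step at a 23.8 kcal/mol barrier in electronic energy above the reactant at its lowest located minimum at ωB97M-V/def2-TZVP//B3LYP-D3(BJ)/def2-SVP in the gas phase.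

B: And where does the step end?

A: It ends with a -47.6 kcal/mol reaction energy in electronic energy between the separate, relaxed molecules of the two sides at ωB97M-V/def2-TZVP//B3LYP-D3(BJ)/def2-SVP in the gas phase.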